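The bonds to be made and broken are read by their atom labels from the reaction as drawn: `CC(=O)[C:9]#[N+:5][O-:4].N#CC[N:7]=[CH2:1]>>CC(=O)[C:9]1=[N:5][O:4][CH2:1][N:7]1CC#N`. As drawn, from left to right, this step is a 1,3-dipolar cycloaddition of a nitrile oxide to an imine. Two bonds form, C9-N7 and O4-C1. The drawing shows no pair of atoms that loses its bond outright: what goes is multiple-bond order. C9-N5 is drawn triple in the nitrile oxide and double in the product, and N7-C1 drops to a single bond. The left side holds two molecules. The nitrile oxide offers a chain of three reacting atoms, C9, N5 and O4, with a formal positive charge on N5 and a formal negative charge on O4, and it is neutral overall. Its carbon end, C9, carries no hydrogen and bears an acetyl group. The imine offers two reacting atoms: C1, a methylene end with two hydrogens, and N7, which bears a cyanomethyl group. The new bonds join the two ends of the nitrile oxide to the two ends of the imine, carbon C9 to nitrogen N7 and oxygen O4 to carbon C1. The opposite pairing, C9 to C1 and O4 to N7, is absent from the drawing. The right side holds one molecule, with no formal charge on any atom. Its ring has five atoms, in the order C9, N5, O4, C1, N7. A reaction energy here is the product side's energy less the reactant side's, taken between the separate, relaxed molecules of the two sides; the class is one in which two molecules become one; geometries, harmonic frequencies and energies are all computed at B3LYP-D3(BJ)/def2-SVP in the gas phase. In electronic energy the reaction energy is -45.4 kcal/mol, with zero-point energy -41.0 kcal/mol: this step's correction comes to +4.4 kcal/mol. Zero-point energy is what vibrations hold even at absolute zero; one molecule made from two has more vibrations than the two had together. Taking every class together, over 22,029 computed steps in which two molecules become one, none larger than 28 non-hydrogen atoms, the correction has a median of +4.5 kcal/mol, and four in five lie between +3.4 kcal/mol and +5.6 kcal/mol; without a class to go by, the estimate is the electronic reaction energy plus 4.5 kcal/mol, give or take 1.1 kcal/mol. That margin comes from the classes counted, most of them cycloadditions, and holds less often outside them. Counting this class alone, 74 steps give a median correction of +4.1 kcal/mol, four in five between +3.5 kcal/mol and +5.0 kcal/mol; the step told here stands inside that range. With the class known, add 4.1 kcal/mol to a further step's electronic reaction energy to get the one with zero-point energy, with a margin of 0.9 kcal/mol (how far that range reaches from its median); such a margin covers the correction alone and says nothing of how accurate either reaction energy is. The coarser rule, worked on this step, gives -40.9 kcal/mol where the calculation has -41.0 kcal/mol: 0.1 kcal/mol apart, inside the coarser rule's margin of 1.1 kcal/mol. By the class's rule the estimate is -45.4 kcal/mol plus 4.1 kcal/mol, or -41.3 kcal/mol: a gap of 0.3 kcal/mol to the computed -41.0 kcal/mol, inside that rule's margin of 0.9 kcal/mol; of the two the rule by the count of molecules lands nearer.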